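A: The forecaster could see the structures, the level, the medium and which bonds change, and it could see no number from the calculation. The step as drawn is `O=[c:1]1[o:7][n:2][c:4]([CH2:5]c2ccccc2F)[o:9]1>>O=[C:1]=[O:7].Fc1ccccc1[CH2:5][N:2]=[C:4]=[O:9]`.

B: What does the drawing hold?

A: A five-membered ring of C1, O7, N2, C4 and O9. C1 carries a carbonyl oxygen outside the ring. C4 carries C5, a methylene carbon joined to a benzene ring with an ortho fluorine.

A: The step drawn here, read from left to right, is a loss of carbon dioxide from a dioxazolone to an isocyanate (the Lossen type).

B: Which bonds are involved?

A: C5-N2 forms, and C5-C4, N2-O7 and C1-O9 break. C1 and O7 end up in `O=C=O`, and C4 ends up in `[O:9]=[C:4]=[N:2][CH2:5]c1ccccc1F` with C5 now on N2.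

B: What height was reasoned out from the structures alone?

A: The forecaster reasoned that one transition state would have to organise three bond cleavages and the shift of a carbon group. The forecaster thought that the C5-C4 bond was comparatively weak and that the arene could stabilise partial positive character at C5. The ortho fluorine should raise the barrier slightly.

B: And the shape of that transition state?

A: The forecaster pictured C5 bridging between C4 and N2, with C5-C4 elongated. The forecaster expected C1-O9 to be clearly stretched and still unbroken, with the departing carbon dioxide bent and attached. The forecaster reasoned that breaking and forming would both be underway with none complete, and that the transition state would sit near the middle of the path.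

B: Now the calculation. How high is the climb?

A: First the convention: what follows is electronic energy with zero-point energy at ωB97M-V/def2-TZVP on geometries from B3LYP-D3(BJ)/def2-SVP in the gas phase wherever nothing else is named, with each barrier counted from the minimum at the reactant end of the path. The calculation gives a 39.1 kcal/mol barrier in electronic energy with zero-point energy above the minimum at the reactant end of the path at ωB97M-V/def2-TZVP//B3LYP-D3(BJ)/def2-SVP in the gas phase. The blind forecast of 33.0 kcal/mol for the barrier in electronic energy with zero-point energy above the minimum at the reactant end of the path at ωB97M-V/def2-TZVP//B3LYP-D3(BJ)/def2-SVP in the gas phase lies 6.1 kcal/mol under the calculated value.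

B: And the step as a whole?

A: It comes out with a -41.8 kcal/mol reaction energy in electronic energy with zero-point energy between the minima at the two ends of the path at ωB97M-V/def2-TZVP//B3LYP-D3(BJ)/def2-SVP in the gas phase.

B: What about the bond that C5 leaves?

A: The path starts with C5-C4 measuring 1.49 Å at the reactant end of the path, and the optimised saddle point has C5-C4 measuring 1.58 Å at the transition state. The forecast of 1.95 Å for C5-C4 is 0.37 Å longer than the calculated value.

B: The ring bond to O9?

A: It starts with C1-O9 measuring 1.39 Å at the reactant end of the path, and the saddle point has C1-O9 measuring 2.18 Å at the transition state. The forecast of 2.05 Å for C1-O9 is 0.13 Å shorter than the calculated value and counts as a hit.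

B: The remaining two bonds?

A: The nitrogen-oxygen bond starts with N2-O7 measuring 1.41 Å at the reactant end of the path, and the saddle point has N2-O7 measuring 1.93 Å at the transition state. The new bond to nitrogen has C5-N2 measuring 2.23 Å, and the path closes with C5-N2 measuring 1.44 Å at the product end of the path.

B: How far has each bond come, then?

A: For that we need a scale: by bond order is meant the Wiberg bond order in the IAO basis, by charge the IAO charge, at B3LYP-D3(BJ)/def2-SVP. C5-N2 has covered 12% of the way to its product bond order at the transition state, and C5-C4 has covered 22% of the way to its product bond order. N2-O7 has covered 65% of the way to its product bond order, and C1-O9 has covered 82% of the way to its product bond order.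

B: And over all four?

A: The four forming and breaking bonds have made 45% of their change in bond order on average. The path has a single stage. The blind forecast that the transition state would be central holds: this is a central transition state.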